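How high is the barrier for this step? Turn to the drawing before you answer.

`COC1=CC(=O)c2[nH]c(C)c([C:3](C)=[O:6])c2C1=O.[IrH+:7]<-1<-2<-3<-45(<-[NH2:5]CC[N:4]5S(=O)(c5ccc(C)cc5)=O)<-[cH]5[cH-]1[cH]2[cH]4[cH]53>>COC1=CC(=O)c2[nH]c(C)c([C@@H:3](C)[OH:6])c2C1=O.[Ir+:7]<-1<-2<-3<-45(<-[cH]6[cH-]4[cH]1[cH]3[cH]62)[NH:5]CC[N:4]5S(c1ccc(cc1)C)(=O)=O`

The step is the reduction of a carbonyl group by an iridium hydride and the amine bound beside it. The carbonyl carbon C3 belongs to an acetyl group on a pyrrole ring, and that ring is fused to a quinone ring with a methoxy group. The origin of both energies and geometries is the neural network potential OrbMol v2. What sits on the metal? At the start Ir7 holds cyclopentadienyl and a tosylated ethylenediamine. Ir7 also holds the hydride H7, the amine nitrogen N5 carries the proton H5, and the sulfonyl group sits on N4. As the drawing has it, C3-H7 and O6-H5 form while Ir7-H7 and N5-H5 break. The whole is neutral, as the charges drawn on the metal and on its ring cancel. At the start and at the end the two molecules form one complex. The aromatic ring on C3 points away from the ring ligand of Ir7, and the opposite arrangement was not computed.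

The forecaster had the structures, the type of step, the method and a remark on the start, and no number. The forecaster judged H7 fairly hydridic, though it reasoned that plain cyclopentadienyl donates less than a fully methylated ring and pushes hydride somewhat less strongly. It reasoned that the sulfonyl group on N4 pulls density from the metal, which weakens that push, makes the amido product more stable and acidifies H5, and it expected H5 to hydrogen-bond to O6 and polarise the carbonyl. It judged the ketone a poor acceptor, with C3 conjugated to the electron-rich pyrrole, though it reasoned that the quinone carbonyls withdraw some of that density and twist the acetyl group, partly restoring electrophilicity. It counted the lack of any attractive contact between the two rings as a little lost stabilisation. From all this it expected a moderate barrier and a concerted but asynchronous transfer, with hydride well ahead, the proton following and a moderately late saddle for H7. It judged the energy change almost neutral and slightly uphill, reasoning that lost conjugation and an unsaturated metal would be offset by the new alcohol hydrogen-bonding to the amido nitrogen or a quinone oxygen.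

Now for the calculation. OrbMol v2 approximates ωB97M-V/def2-TZVPD, and a small network taught at that level on like steps corrected the electronic energies. Zero-point energy is left out of the electronic energies, while a hydrogen moves in this step. Values are gas-phase electronic energy, counted from the first minimum. The computation returns a saddle point 26.7 kcal/mol above the start. The start is one located arrangement of the partners, in one conformer, which need not be the lowest. For the barrier the forecast was 10.0 kcal/mol, 16.7 kcal/mol too low. And the overall energy change? The second minimum sits 7.5 kcal/mol above the first. That leaves 19.2 kcal/mol for the reverse step. The forecast of 1.0 kcal/mol for end minus start turned out 6.5 kcal/mol too low.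

What does the saddle point look like? At the transition state the hydride lies nearer to carbon than to the metal but still bridges both, and the proton is on the move. Follow the hydride first. C3-H7 runs from 1.28 Å at the saddle to 1.10 Å after the step. For C3-H7 at the transition state the guess came to 1.50 Å, 0.22 Å too long. Ir7-H7 goes from 1.59 Å before the step to 1.84 Å at the saddle. On Ir7-H7 in the transition structure the forecaster offered 1.73 Å, which is 0.11 Å too short. The angle Ir7-H7-C3 measures 152° in the transition structure. Now follow the proton. N5-H5 moves from 1.02 Å before the step to 1.22 Å at the transition state. O6-H5 is 0.97 Å after the step. The saddle-point length of O6-H5 is left out, as the method fixes it less well. At the saddle point the angle N5-H5-O6 comes to 167°. What happens to the carbonyl? Before the step O6-C3 is 1.21 Å, at the transition state 1.32 Å, after the step 1.42 Å. And the metal with its two nitrogens? At the saddle point Ir7-N5 stands at 2.07 Å; it is 2.13 Å before the step and 1.93 Å after the step. Ir7-N4 passes from 2.12 Å through 2.08 Å at the saddle to 2.02 Å.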